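Read from the labels in `C[c:5]1c(=O)o[cH:3][cH:8][cH:1]1.FC(F)(F)[C:7]#[CH:4]>>C[C@@:5]12C(=O)O[C@@H:3]([CH:8]=[CH:1]1)[CH:4]=[C:7]2C(F)(F)F`, a methyl group sits on C5, which is bonded to the ring carbonyl carbon, and C3 is bonded to the ring oxygen. On the alkyne, C7 carries the trifluoromethyl group, and C4 is the terminal carbon with its hydrogen. The step drawn here, read from left to right, is a Diels-Alder reaction of a 2-pyrone with an alkyne. C5-C7 and C3-C4 are the two new bonds. In the product C1-C8 rises to a double bond, C4-C7 drops from a triple to a double bond, and C5-C1 and C8-C3 each drop to a single bond.

The forecaster reasoned that the ring would give up some delocalization on cyclization, so that the barrier should sit above that of a simple open-chain diene. It thought that the methyl group on C5 would help slightly, and that the developing quaternary centre there would raise the cost somewhat. The forecaster argued that an alkyne would be a poorer partner than an alkene because its linear unit must bend. It inferred its figure for the barrier from the balance of a moderately electron-poor diene and a strongly electron-poor partner. For the reaction energy, the forecaster expected a strongly exothermic change with an alkyne partner, and it reasoned that the bridged lactone and the lost ring delocalization should trim that release.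

The level is ωB97M-V/def2-TZVP//B3LYP-D3(BJ)/def2-SVP in the gas phase and the energies are given in electronic energy, unless something else is named; a barrier is counted from the separated molecules. The calculation finds a 20.9 kcal/mol barrier in electronic energy above the separated molecules at ωB97M-V/def2-TZVP//B3LYP-D3(BJ)/def2-SVP in the gas phase. The blind forecast of 26.0 kcal/mol for the barrier in electronic energy above the separated molecules at ωB97M-V/def2-TZVP//B3LYP-D3(BJ)/def2-SVP in the gas phase lies 5.1 kcal/mol over the calculated value.

The path also has a second starting point, and it yields a 26.9 kcal/mol barrier in electronic energy above the complex of the two partners at ωB97M-V/def2-TZVP//B3LYP-D3(BJ)/def2-SVP in the gas phase. The geometry's own level allows the same comparison of the two starting points. Counted from the complex of the two partners the barrier in electronic energy at B3LYP-D3(BJ)/def2-SVP in the gas phase is 7.8 kcal/mol higher than counted from the separated molecules. Keep basis-set superposition in mind: with a double-zeta basis, partners that sit close use each other's basis functions, so the complex and the saddle point both come out a few kcal/mol too low relative to the separated molecules.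

The next thing to vary is the level of theory, with the structures kept in place. With the saddle point and the minima on both sides kept as optimised at B3LYP-D3(BJ)/def2-SVP, the barrier in electronic energy above the separated molecules in the gas phase comes to 15.8 kcal/mol at B3LYP-D3(BJ)/def2-SVP, 21.3 kcal/mol at M06-2X/def2-TZVP, 13.8 kcal/mol at PBE0-D3(BJ)/def2-SVP and 20.9 kcal/mol at ωB97M-V/def2-TZVP. Set against B3LYP-D3(BJ)/def2-SVP, M06-2X/def2-TZVP//B3LYP-D3(BJ)/def2-SVP raises the barrier, counted from the separated molecules, by 5.5 kcal/mol, both in electronic energy in the gas phase. Set against B3LYP-D3(BJ)/def2-SVP, PBE0-D3(BJ)/def2-SVP//B3LYP-D3(BJ)/def2-SVP lowers the barrier, counted from the separated molecules, by 2.0 kcal/mol, both in electronic energy in the gas phase.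

Continuum treatments of the surroundings come last. Going from the gas phase to a conductor-like polarizable continuum model of toluene at B3LYP-D3(BJ)/def2-SVP, in electronic energy, moves the barrier, counted from the separated molecules, by 0.1 kcal/mol, which counts as about the same. Going from the gas phase to the SMD (solvation model based on density) continuum model of toluene at B3LYP-D3(BJ)/def2-SVP, in electronic energy, moves the barrier, counted from the separated molecules, by 0.1 kcal/mol, which counts as about the same. Going from the gas phase to a conductor-like polarizable continuum model of acetonitrile at B3LYP-D3(BJ)/def2-SVP, in electronic energy, moves the barrier, counted from the separated molecules, by 0.0 kcal/mol, which counts as about the same. Going from the gas phase to the SMD (solvation model based on density) continuum model of acetonitrile at B3LYP-D3(BJ)/def2-SVP, in electronic energy, moves the barrier, counted from the separated molecules, by 0.8 kcal/mol, which counts as about the same.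

What remains is where the step leads. The path ends with a reaction energy in electronic energy between the minima at the two ends of the path at B3LYP-D3(BJ)/def2-SVP in the gas phase that comes to -34.4 kcal/mol. The step also carries a reaction energy in electronic energy between the minima at the two ends of the path at ωB97M-V/def2-TZVP//B3LYP-D3(BJ)/def2-SVP in the gas phase that comes to -37.9 kcal/mol. The calculation adds a reaction energy in electronic energy between the separate, relaxed molecules of the two sides at ωB97M-V/def2-TZVP//B3LYP-D3(BJ)/def2-SVP in the gas phase that comes to -43.9 kcal/mol. The blind forecast of -30.0 kcal/mol for the reaction energy in electronic energy between the separate, relaxed molecules of the two sides at ωB97M-V/def2-TZVP//B3LYP-D3(BJ)/def2-SVP in the gas phase lies 13.9 kcal/mol over the calculated value.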